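`[CH3:3][OH:6].COC[C:4](c1cccc(Cl)c1)=[O:1]`

What can be read off the structures as drawn? In the ketone, C4 carries O1, a chlorophenyl ring and a methoxymethyl group. In the alcohol, C3 carries O6 and H3, and O6 carries H6. With labels, the step is `[CH3:3][OH:6].COC[C:4](c1cccc(Cl)c1)=[O:1]>>[CH2:3]=[O:6].COC[C@H:4](c1cccc(Cl)c1)[OH:1]`. H3 moves from C3 to C4 and H6 moves from O6 to O1. Thus H3-C3 and O6-H6 break, H3-C4 and H6-O1 form, C3-O6 rises to a double bond and C4-O1 drops to a single bond. The step drawn here, read from left to right, is an uncatalysed transfer of two hydrogens from an alcohol to a carbonyl group.

What would one expect from the structures alone? With no metal or acid to polarize the carbonyl, the forecaster reasoned that the hydride would leave an unactivated carbon for one only modestly electrophilic. It thought the aryl ring and its chlorine would make C4 somewhat readier to accept that hydride, but that the ring's conjugation with the carbonyl would partly cancel this. It concluded that the climb would be a hard one. For the whole step, the forecaster reasoned that turning methanol into formaldehyde would cost considerable energy. It reasoned that adding the two hydrogens to the conjugated ketone would return less. It concluded that the step would end uphill.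

Which energy does the word barrier refer to? Throughout, energies are given in electronic energy at ωB97M-V/def2-TZVP//B3LYP-D3(BJ)/def2-SVP in the gas phase, unless something else is named, and a barrier is counted from the separated molecules. The calculation finds a 30.8 kcal/mol barrier in electronic energy above the separated molecules at ωB97M-V/def2-TZVP//B3LYP-D3(BJ)/def2-SVP in the gas phase. The blind forecast of 44.0 kcal/mol for the barrier in electronic energy above the separated molecules at ωB97M-V/def2-TZVP//B3LYP-D3(BJ)/def2-SVP in the gas phase was 13.2 kcal/mol too high.

Does that number include the motion of the nuclei? Next comes a 27.9 kcal/mol barrier in electronic energy with zero-point energy above the separated molecules at ωB97M-V/def2-TZVP//B3LYP-D3(BJ)/def2-SVP in the gas phase. The step also has a 27.0 kcal/mol barrier in enthalpy above the separated molecules at ωB97M-V/def2-TZVP//B3LYP-D3(BJ)/def2-SVP in the gas phase. The free energy of activation is the difference in Gibbs free energy between the saddle point and its starting point at a stated temperature and standard state. For this saddle point, the figure is a 39.4 kcal/mol barrier in free energy (harmonic, 1 atm) above the separated molecules at ωB97M-V/def2-TZVP//B3LYP-D3(BJ)/def2-SVP in the gas phase. Does the treatment of the low modes matter? The answer comes as a 40.1 kcal/mol barrier in free energy (low modes after Grimme, 1 atm) above the separated molecules at ωB97M-V/def2-TZVP//B3LYP-D3(BJ)/def2-SVP in the gas phase. The standard state is the last choice to question, and its two counterparts are a 37.5 kcal/mol barrier in free energy (harmonic, 1 M) above the separated molecules at ωB97M-V/def2-TZVP//B3LYP-D3(BJ)/def2-SVP in the gas phase and a 38.2 kcal/mol barrier in free energy (low modes after Grimme, 1 M) above the separated molecules at ωB97M-V/def2-TZVP//B3LYP-D3(BJ)/def2-SVP in the gas phase.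

How much rests on the method? The barrier in electronic energy above the separated molecules in the gas phase, always with the saddle point and the minima on both sides as optimised at B3LYP-D3(BJ)/def2-SVP, comes to 22.1 kcal/mol at B3LYP-D3(BJ)/def2-SVP, 30.1 kcal/mol at M06-2X/6-311+G(d,p), 29.8 kcal/mol at M06-2X/def2-TZVP, 23.9 kcal/mol at PBE0-D3(BJ)/def2-TZVP and 30.8 kcal/mol at ωB97M-V/def2-TZVP. Each can be set against the geometry's own level. In electronic energy in the gas phase, the change from B3LYP-D3(BJ)/def2-SVP to M06-2X/6-311+G(d,p)//B3LYP-D3(BJ)/def2-SVP raises the barrier, counted from the separated molecules, by 8.0 kcal/mol. Next, in electronic energy in the gas phase, the change from B3LYP-D3(BJ)/def2-SVP to M06-2X/def2-TZVP//B3LYP-D3(BJ)/def2-SVP raises the barrier, counted from the separated molecules, by 7.7 kcal/mol. Then, in electronic energy in the gas phase, the change from B3LYP-D3(BJ)/def2-SVP to PBE0-D3(BJ)/def2-TZVP//B3LYP-D3(BJ)/def2-SVP raises the barrier, counted from the separated molecules, by 1.9 kcal/mol.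

What does a surrounding continuum do to the count? For acetonitrile, going from the gas phase to a conductor-like polarizable continuum model of acetonitrile at B3LYP-D3(BJ)/def2-SVP, in electronic energy, raises the barrier, counted from the separated molecules, by 2.6 kcal/mol. Also, going from the gas phase to the SMD (solvation model based on density) continuum model of acetonitrile at B3LYP-D3(BJ)/def2-SVP, in electronic energy, raises the barrier, counted from the separated molecules, by 1.9 kcal/mol. For toluene, going from the gas phase to a conductor-like polarizable continuum model of toluene at B3LYP-D3(BJ)/def2-SVP, in electronic energy, raises the barrier, counted from the separated molecules, by 1.5 kcal/mol. Also, going from the gas phase to the SMD (solvation model based on density) continuum model of toluene at B3LYP-D3(BJ)/def2-SVP, in electronic energy, raises the barrier, counted from the separated molecules, by 1.1 kcal/mol.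

Where does the step lead? The two sides show a reaction energy of 5.0 kcal/mol in electronic energy between the separate, relaxed molecules of the two sides at ωB97M-V/def2-TZVP//B3LYP-D3(BJ)/def2-SVP in the gas phase. The blind forecast of 8.0 kcal/mol for the reaction energy in electronic energy between the separate, relaxed molecules of the two sides at ωB97M-V/def2-TZVP//B3LYP-D3(BJ)/def2-SVP in the gas phase was 3.0 kcal/mol too high. The path has a reaction energy of 4.9 kcal/mol in electronic energy between the minima at the two ends of the path at ωB97M-V/def2-TZVP//B3LYP-D3(BJ)/def2-SVP in the gas phase. It also has a reaction energy of 7.6 kcal/mol in electronic energy between the minima at the two ends of the path at B3LYP-D3(BJ)/def2-SVP in the gas phase.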